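`C1CC1[N+:4](=[CH2:5])[O-:2].FC(F)[C:1](C(F)(F)F)=[O:6]`

A cyclopropyl group sits on the nitrogen N4 and two fluorinated groups sit on the carbonyl carbon C1 in the step `C1CC1[N+:4](=[CH2:5])[O-:2].FC(F)[C:1](C(F)(F)F)=[O:6]>>FC(F)[C@:1]1(C(F)(F)F)[O:2][N:4](C2CC2)[CH2:5][O:6]1`. On the left stands `[CH2:5]=[N+:4]([O-:2])C1CC1`: its methylene end, C5, is double-bonded to N4, and N4 also carries the oxide oxygen O2. As drawn, N4 bears a formal plus charge and O2 a formal minus charge. The cyclopropyl group is joined to N4 through one ring carbon, and C5 carries two hydrogens and no further substituent. On the right stands `[O:6]=[C:1](C(F)F)C(F)(F)F`, a ketone: C1 is double-bonded to O6, with a difluoromethyl group on one side and a trifluoromethyl group on the other. The two carbons next to C1 carry five fluorine atoms between them, three on one and two on the other, and the difluoromethyl carbon also keeps one hydrogen. C1 itself carries no hydrogen.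

As drawn, from left to right, this step is a 1,3-dipolar cycloaddition of a nitrone to a carbonyl group.

The drawn product is `FC(F)[C@@:1]1(C(F)(F)F)[O:6][CH2:5][N:4](C2CC2)[O:2]1`. Reading across the arrow, two bonds form. C5-O6 is a new bond, joining the methylene end of one molecule to the carbonyl oxygen of the other. O2-C1 is a new bond, joining the oxide oxygen to the carbonyl carbon. C5-N4 drops to a single bond, and O6-C1 drops to a single bond. The product holds a five-membered ring made of two carbons, two oxygens and one nitrogen. Going round it, C1 is joined to O2, O2 to N4, N4 to C5, C5 to O6, and O6 back to C1. The three-membered ring of the cyclopropyl group comes through unchanged. N4 keeps that group and ends with three single bonds and no formal charge, and O2 loses its formal charge as well. C5 now stands between N4 and O6 with its two hydrogens. C1 now carries O2, O6 and both fluorinated groups, four different substituents, and the product is drawn as one mirror form at that centre. The transition state of this step has the exo shape.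

How far a bond has come means the share that it has made of its change in Wiberg bond order between the path's two ends; energies are electronic, at B3LYP-D3(BJ)/def2-SVP, in the gas phase, counted from the complex of the two partners. 8.7 kcal/mol up to the saddle point, -8.6 kcal/mol from end to end of the path. The saddle point in numbers: C5-O6 2.01 Å (bond order 0.35) and O2-C1 1.70 Å (bond order 0.59). The 31 steps of its class, computed alike, have a median of 47% for how far the two forming bonds have come at the saddle point, and eight of ten lie between 44% and 49%; here it is 46% on the mean: this step lies inside that span. Of these steps the half with a reaction energy of -6.6 kcal/mol or under has its saddle points at a median of 46%, the other half at 47%: within a point of each other: in this class the two halves do not part; this step is of the more downhill half. Its class beside two others computed alike, in the order of their median reaction energies; each gives that median and the median of how far the bonds have come at the saddle points: a 1,5-electrocyclisation of a C-vinyl nitrile ylide, 65 steps: -42.9 kcal/mol, 25%; a [4+2] cycloaddition of an alpha-oxoketene with a carbonyl compound to a 1,3-dioxin-4-one, 141 steps: -22.9 kcal/mol, 24%; this step's class, 31 steps: -6.6 kcal/mol, 47%. A next step of this step's class has 3 points to allow for around the class's median: eight of ten or more of its steps keep within that.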